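You sit where the forecaster sat: you can see the two structures, the list of bonds that change, the level and the medium, and you can see no number from the calculation. Here is the step as drawn: `C[C:7](=O)[O:4]/[CH:5]=[CH:8]\[C:2](c1ccc(F)cc1)=[O:3]>>C[C:7](=O)[O:3]/[C:2](c1ccc(F)cc1)=[CH:8]\[CH:5]=[O:4]`. As drawn, from left to right, this step is a 1,5-shift of an acyl group between the two oxygens of an enol ester of a 1,3-dicarbonyl compound.

Read it from the left. C7 is the acetyl carbon and is bonded to O4. O4 is bonded to C5, C5 is double-bonded to C8, and C8 is joined to C2, which bears the fluorophenyl ring and the ketone oxygen O3. What has to change? O3-C7 forms and O4-C7 breaks. Along the backbone, C2-C8 rises to a double bond and C5-O4 rises to a double bond, while O3-C2 drops to a single bond and C8-C5 drops to a single bond.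

What would you guess from there? The forecaster reasoned that C7 has to pass through a partly tetrahedral arrangement with two long partial bonds to oxygen. It expected the barrier to come from that change of hybridization at the acyl carbon and from the ester conjugation given up on the way. The forecaster argued that the two ends are chemically similar, so bond making and bond breaking should be balanced. It expected the breaking bond O4-C7 to be somewhat shorter than the forming bond O3-C7 since the reactant side should keep the stronger enol ester conjugation. The forecaster concluded that one enol ester goes over into another of comparable stability, so the transition state should be central, roughly midway between the two.

Now to the calculation. For what comes next, energies are given in electronic energy at ωB97M-V/def2-TZVP//B3LYP-D3(BJ)/def2-SVP in the gas phase, unless something else is named, and a barrier is counted from the reactant at its lowest located minimum.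

How high is the climb? The calculation finds a barrier in electronic energy above the reactant at its lowest located minimum at ωB97M-V/def2-TZVP//B3LYP-D3(BJ)/def2-SVP in the gas phase that comes to 16.1 kcal/mol. The blind forecast of 30.0 kcal/mol for the barrier in electronic energy above the reactant at its lowest located minimum at ωB97M-V/def2-TZVP//B3LYP-D3(BJ)/def2-SVP in the gas phase came out 13.9 kcal/mol too high. For the step as a whole, the computed figure is a reaction energy in electronic energy between the separate, relaxed molecules of the two sides at ωB97M-V/def2-TZVP//B3LYP-D3(BJ)/def2-SVP in the gas phase that comes to 2.7 kcal/mol.

What does the motion over the top look like? The optimised structure has a single imaginary frequency of 387i cm-1, and along the path the bonds change in one stage. O3-C7 makes up 45% of the stretching of the two forming and breaking bonds in the imaginary mode, and O4-C7 makes up 55% of the stretching of the two forming and breaking bonds in the imaginary mode.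

Take the breaking bond next. The path starts with O4-C7 at 1.40 Å at the reactant end of the path and then reaches O4-C7 at 1.77 Å at the transition state. The forecast of 1.88 Å for O4-C7 came out 0.11 Å too long, which counts as a hit.

And the forming bond? The path ends with O3-C7 at 1.39 Å at the product end of the path, and going back along it you come to O3-C7 at 1.76 Å at the transition state. For this distance, the forecast of 2.02 Å for O3-C7 came out 0.26 Å too long.

Lengths are one measure, and you can also count electrons between the atoms. The charges are IAO charges and the bond orders are of Wiberg's kind, in the IAO basis, at B3LYP-D3(BJ)/def2-SVP. The two bonds to the acyl carbon appear as O3-C7 with a bond order of 0.46 at the transition state and O4-C7 with a bond order of 0.45. Two bonds of the backbone come with C2-C8 with a bond order of 1.32 and C5-O4 with a bond order of 1.44. The other two show O3-C2 with a bond order of 1.38 and C8-C5 with a bond order of 1.40.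

What do the atoms at the reacting centre carry? The ketone oxygen starts with a charge of -0.45 e on O3 at the reactant end of the path and then has a charge of -0.40 e on O3 at the transition state. The ester oxygen starts with a charge of -0.32 e on O4 at the reactant end of the path and then has a charge of -0.38 e on O4 at the transition state. The acyl carbon shows a charge of 0.55 e on C7 at the reactant end of the path and a charge of 0.55 e on C7 at the transition state.

How far have the two bonds at C7 come, then? O3-C7 has made 47% of its change in bond order, and O4-C7 has made 53% of its change in bond order. The two forming and breaking bonds have made 50% of their change in bond order on average. The blind forecast that the transition state would be central holds: this is a central transition state.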